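`C[S@:5]([CH2:3][C:4](C=O)=[CH2:9])=[O:7]>>C[S:5][O:7][CH2:9][C:4](C=O)=[CH2:3]`

`C[S@:5]([CH2:3][C:4](c1cc(F)cc(F)c1)=[CH2:9])=[O:7]>>C[S:5][O:7][CH2:9][C:4](c1cc(F)cc(F)c1)=[CH2:3]`

Each of the two reactions drawn here, read from left to right, is a [2,3]-sigmatropic rearrangement of an allylic sulfoxide or selenoxide (the Mislow-Evans type).

Both reactions share one reacting skeleton. Each reactant is an allylic methyl sulfoxide: S5 carries a methyl group and the oxygen O7, and it is bonded through the methylene carbon C3 to C4, which is joined by a double bond to the terminal methylene carbon C9. In both reactions C9-O7 forms and C3-S5 breaks, in the same step. C4-C3 rises to a double bond, C9-C4 drops to a single bond, and S5-O7 drops to a single bond. The reacting atoms S5, C3, C4, C9 and O7 form a ring of five atoms in the transition state. The one change between the two reactions lies in the group on C4. In the formyl member, that atom carries a formyl group; in the 3,5-difluorophenyl member, it carries a benzene ring attached through one ring carbon, with fluorine atoms at the two positions meta to that carbon. C4 is itself a reacting atom: it keeps its three neighbours, its bonds to C3 and C9 change order, and the group stands directly on it. Each product is an allylic sulfenate ester: S5 keeps its methyl group and is singly bonded to O7, O7 is bonded to C9, and C3 is now the terminal methylene carbon, with the group still on C4.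

All barriers here come from one level, B3LYP-D3(BJ)/def2-SVP, in the gas phase; either member's barrier starts from the reactant at its lowest located minimum; each structure is optimised at B3LYP-D3(BJ)/def2-SVP, and the harmonic frequencies are computed on it at the same level; no lower barrier is named where the two lie within 1.0 kcal/mol; the zero-point-corrected energy is the electronic energy plus the zero-point energy of the harmonic vibrations.

In electronic energy, the formyl member has a barrier of 13.2 kcal/mol and the 3,5-difluorophenyl member one of 11.9 kcal/mol; between the two lies a gap of 1.3 kcal/mol, the 3,5-difluorophenyl member being the lower.

The formyl member's barrier stands at 12.5 kcal/mol and the 3,5-difluorophenyl member's at 11.1 kcal/mol in the zero-point-corrected energy: the 3,5-difluorophenyl member has the lower barrier, by 1.4 kcal/mol.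

Going from electronic energy to the zero-point-corrected energy, the barrier of the formyl member moves by -0.7 kcal/mol, that of the 3,5-difluorophenyl member by -0.8 kcal/mol; the gap between the two, counted as the 3,5-difluorophenyl member's barrier less the formyl member's, changes from -1.3 kcal/mol to -1.4 kcal/mol, by 0.1 kcal/mol.

With 131 pairs of 119 reactions of this class counted, a barrier's move has a median size of 0.7 kcal/mol, a gap's move one of 0.1 kcal/mol, and eight of ten gaps move by no more than 0.2 kcal/mol; of the 76 pairs with a called gap in electronic energy the order is the same in the zero-point-corrected energy for 74, the other way round for none and too close to call for 2; this pair is one of those counted.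

Where a further pair of the class comes in, the gap in the zero-point-corrected energy is estimated as the gap in electronic energy, plus or minus 0.2 kcal/mol in eight cases of ten; a single barrier is another matter: its median move, 0.7 kcal/mol, is at least twice the gap's, 0.1 kcal/mol; these numbers leave aside how near the harmonic treatment comes to the truth.

This pair's gap moves by 0.1 kcal/mol, within the allowance of 0.2 kcal/mol; the 3,5-difluorophenyl member has the lower barrier in electronic energy and in the zero-point-corrected energy alike: the order holds.

How often such an estimate holds was counted on some computed cases of the class; for further cases it may hold less often.

A basis as small as def2-SVP describes oxidised sulfur poorly. Outside that comparison, on the same geometries, the more reliable ωB97M-V/def2-TZVP gives electronic barriers of 24.2 kcal/mol for the formyl member and 24.4 kcal/mol for the 3,5-difluorophenyl member. By those values the two barriers are too close to rank. With zero-point energy, by the same corrections as above, they become 23.5 kcal/mol for the formyl member and 23.6 kcal/mol for the 3,5-difluorophenyl member, so there the two barriers are too close to rank.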